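Which way round does `CC(C)=[N+]=[N-]` add across the double bond of `CC(C)=CC(=O)C(F)(F)F`, and how high is the barrier each way?

Let us begin with what the drawing tells us, and take it slowly. In `C[C:6](C)=[N+:9]=[N-:5]` the carbon C6 carries two methyl groups and is bonded to N9, and N9 is bonded to the end nitrogen N5. In `C[C:7](C)=[CH:2]C(=O)C(F)(F)F` the double bond joins C7 and C2. C7 carries two methyl groups, while C2 carries one hydrogen and the trifluoroacetyl group.

Now look at the ends. C6 and N5 each have to bond to one alkene carbon, and there are two ways of pairing them. One pairing is `C[C:6](C)=[N+:9]=[N-:5].C[C:7](C)=[CH:2]C(=O)C(F)(F)F>>C[C:6]1(C)[N:9]=[N:5][C@@H:2](C(=O)C(F)(F)F)[C:7]1(C)C`, where C6-C7 forms and N5-C2 forms; C2 ends up bonded to nitrogen, and this is the trifluoroacetyl-bearing carbon at nitrogen path. The other pairing is `C[C:6](C)=[N+:9]=[N-:5].C[C:7](C)=[CH:2]C(=O)C(F)(F)F>>C[C:6]1(C)[N:9]=[N:5][C:7](C)(C)[CH:2]1C(=O)C(F)(F)F`, where C6-C2 forms and N5-C7 forms; C2 ends up bonded to two ring carbons, and this is the trifluoroacetyl-bearing carbon at carbon path. Each product is a ring of five atoms. On both paths C7-C2 drops to a single bond, and C6-N9 drops to a single bond too.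

What would one expect from these structures alone? The forecaster reasoned that the trifluoroacetyl group would draw the empty orbital toward C7, and that C6 would be the nucleophilic end. That electronic match would pair C6 with C7. The forecaster argued that this pairing would carry a large penalty, because it would bond two carbons that each bring two methyl groups. The other pairing should suffer a weaker orbital match, with C6 attacking the carbon next to the carbonyl. The forecaster thought that the slender N5 could approach C7 with ease on that path. The forecaster expected that the relief would outweigh the weaker match, and that the trifluoroacetyl-bearing carbon at carbon path would have the lower barrier. It guessed the size of the gap as well.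

Unless something else is named, barriers are counted from the separated molecules and given in electronic energy, in the gas phase, at ωB97M-V/def2-TZVP//B3LYP-D3(BJ)/def2-SVP. On the two barriers, the blind forecast that the trifluoroacetyl-bearing carbon at carbon path would have the lower barrier holds: the barrier in electronic energy above the separated molecules at ωB97M-V/def2-TZVP//B3LYP-D3(BJ)/def2-SVP in the gas phase on the trifluoroacetyl-bearing carbon at nitrogen path, 9.0 kcal/mol, is higher than that on the trifluoroacetyl-bearing carbon at carbon path, 6.9 kcal/mol. The blind forecast of 3.0 kcal/mol for the gap by which the trifluoroacetyl-bearing carbon at carbon path would lie below the other, both barriers taken in electronic energy above the separated molecules at ωB97M-V/def2-TZVP//B3LYP-D3(BJ)/def2-SVP in the gas phase, came out 0.9 kcal/mol too large, which counts as a hit.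

Now follow each path to its transition state. On each path the reacting atoms there form a ring of five atoms, with the carbonyl group on C2 s-cis. Keep in mind that bond orders are Wiberg bond orders in the IAO basis, at B3LYP-D3(BJ)/def2-SVP. Take the pairing of C6 with C7 to begin with: the saddle point shows 2.18 Å for C6-C7 and 2.42 Å for N5-C2 at the transition state of the trifluoroacetyl-bearing carbon at nitrogen path. Of those two contacts, at the transition state of the trifluoroacetyl-bearing carbon at nitrogen path, C6-C7 is further along than N5-C2. Turn to the pairing of C6 with C2, whose saddle point shows 2.38 Å for C6-C2 and 2.02 Å for N5-C7 at the transition state of the trifluoroacetyl-bearing carbon at carbon path.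

Setting the two saddle points side by side in energy, the barrier in electronic energy above the separated molecules at ωB97M-V/def2-TZVP//B3LYP-D3(BJ)/def2-SVP in the gas phase of the trifluoroacetyl-bearing carbon at nitrogen path lies 2.1 kcal/mol above that of the trifluoroacetyl-bearing carbon at carbon path. The trifluoroacetyl-bearing carbon at carbon path is favoured over the trifluoroacetyl-bearing carbon at nitrogen path, of the paths computed.

What sets the two transition states apart? Begin with the balance between the two forming bonds: the synchronicity at the transition state of the trifluoroacetyl-bearing carbon at nitrogen path, 0.65, is smaller than that at the transition state of the trifluoroacetyl-bearing carbon at carbon path, 0.80. For their shared progress, the mean share of their change in bond order that the two forming bonds have made at the transition state of the trifluoroacetyl-bearing carbon at carbon path, 36%, and that at the transition state of the trifluoroacetyl-bearing carbon at nitrogen path, 32%, are about the same. Where each transition state stands on its path is a further question, and here the transition state is early in both paths. Beyond the saddle points lie the products: the reaction energy in electronic energy between the separate, relaxed molecules of the two sides at ωB97M-V/def2-TZVP//B3LYP-D3(BJ)/def2-SVP in the gas phase on the trifluoroacetyl-bearing carbon at nitrogen path, -32.4 kcal/mol, is higher than that on the trifluoroacetyl-bearing carbon at carbon path, -38.9 kcal/mol. A last look at the barriers: the barrier in electronic energy above the separated molecules at B3LYP-D3(BJ)/def2-SVP in the gas phase on the trifluoroacetyl-bearing carbon at carbon path, 3.0 kcal/mol, is lower than that on the trifluoroacetyl-bearing carbon at nitrogen path, 5.4 kcal/mol.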